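Start from the drawing: `Fc1cc(F)cc([C@H:6]2O[CH2:9][CH:3]=[CH:5]2)c1>>Fc1cc(F)cc(-[c:6]2o[cH:9][cH:3][cH:5]2)c1.[H][H]`. C6 carries the aryl ring with its two fluorine atoms, the ring oxygen, C5 and H6. C9 is the methylene carbon on the other side of that oxygen, and it holds H9. C5 and C3 lie between them on the far side of the ring, joined by its one double bond. So both hydrogens that leave sit on ring carbons bonded to the oxygen.

The step drawn here, read from left to right, is a loss of dihydrogen from a five-membered ring (a 1,4-elimination across the ring).

Reading the bonds off the two sides: H6-C6 breaks, C9-H9 breaks and H6-H9 forms. C6-C5 rises to a double bond, C3-C9 rises to a double bond, and C5-C3 drops to a single bond. That gives the ring of `Fc1cc(F)cc(-c2ccco2)c1`, with `[H][H]` as the second product.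

Questions for later me: how high is the saddle point of this step, and how many numbers can be called its barrier? Which way does each change of energy kind move the number? Does the starting point of the count matter here?

For the base case, the level is ωB97M-V/def2-TZVP//B3LYP-D3(BJ)/def2-SVP in the gas phase and the energies are given in electronic energy, unless something else is named; a barrier is counted from the reactant at its lowest located minimum. On that footing the calculation finds a barrier in electronic energy above the reactant at its lowest located minimum at ωB97M-V/def2-TZVP//B3LYP-D3(BJ)/def2-SVP in the gas phase that comes to 52.3 kcal/mol.

Now through the kinds of energy, one at a time. Zero-point energy comes first, with a barrier in electronic energy with zero-point energy above the reactant at its lowest located minimum at ωB97M-V/def2-TZVP//B3LYP-D3(BJ)/def2-SVP in the gas phase that comes to 47.6 kcal/mol. As a shift, going from electronic energy to electronic energy with zero-point energy at B3LYP-D3(BJ)/def2-SVP in the gas phase lowers the barrier, counted from the reactant at its lowest located minimum, by 4.7 kcal/mol.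

Enthalpy is the next kind, and here the saddle point stands at a barrier in enthalpy above the reactant at its lowest located minimum at ωB97M-V/def2-TZVP//B3LYP-D3(BJ)/def2-SVP in the gas phase that comes to 47.2 kcal/mol. Written the same way, going from electronic energy to enthalpy at B3LYP-D3(BJ)/def2-SVP in the gas phase lowers the barrier, counted from the reactant at its lowest located minimum, by 5.1 kcal/mol.

For free energy the computed value is a barrier in free energy (harmonic, 1 atm) above the reactant at its lowest located minimum at ωB97M-V/def2-TZVP//B3LYP-D3(BJ)/def2-SVP in the gas phase that comes to 48.4 kcal/mol. The matching shift: going from electronic energy to free energy (harmonic, 1 atm) at B3LYP-D3(BJ)/def2-SVP in the gas phase lowers the barrier, counted from the reactant at its lowest located minimum, by 3.9 kcal/mol.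

The treatment of low modes after Grimme gives each vibration an entropy between that of a harmonic oscillator and that of a free rotor, nearer the rotor the softer the vibration, while zero-point energy and enthalpy stay harmonic. With that treatment the step has a barrier in free energy (low modes after Grimme, 1 atm) above the reactant at its lowest located minimum at ωB97M-V/def2-TZVP//B3LYP-D3(BJ)/def2-SVP in the gas phase that comes to 48.1 kcal/mol.

The remaining switch is the standard state. Harmonic modes with the new standard state give a barrier in free energy (harmonic, 1 M) above the reactant at its lowest located minimum at ωB97M-V/def2-TZVP//B3LYP-D3(BJ)/def2-SVP in the gas phase that comes to 48.4 kcal/mol. The Grimme treatment with it gives a barrier in free energy (low modes after Grimme, 1 M) above the reactant at its lowest located minimum at ωB97M-V/def2-TZVP//B3LYP-D3(BJ)/def2-SVP in the gas phase that comes to 48.1 kcal/mol.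

Then the starting point of the count. The step begins from one molecule, and the path has a minimum of its own at the reactant end, a starting point in its own right. That start gives a barrier in electronic energy above the minimum at the reactant end of the path at ωB97M-V/def2-TZVP//B3LYP-D3(BJ)/def2-SVP in the gas phase that comes to 52.3 kcal/mol.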